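Two bonds change hands in `FC(F)(F)[C:9]([S:7][CH2:4][CH:2]=[CH2:6])=[CH2:5]>>FC(F)(F)[C:9](=[S:7])[CH2:5][CH2:6][CH:2]=[CH2:4]`. As drawn, the reactant is an allyl vinyl sulfide whose vinyl carbon next to sulfur carries a trifluoromethyl group, and the product is a thioketone with a butenyl chain. C5-C6 forms and S7-C4 breaks; the two carbon-carbon double bonds become single, while C4-C2 and the sulfur-carbon single bond of the vinyl part become double in the drawing. The reacting atoms form a ring of six atoms at the transition state, in a boat shape.

Bond by bond, the Wiberg order (IAO basis, at B3LYP-D3(BJ)/def2-SVP) at the reactant end of the path, then at the transition state, then at the product end: C5-C6 0.00, 0.42, 0.97; S7-C4 0.95, 0.40, 0.00; C9-S7 1.02, 1.42, 1.90; C4-C2 1.05, 1.50, 1.97; C5-C9 1.91, 1.45, 1.03; C2-C6 1.95, 1.43, 1.03.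

S7-C4 joins sulfur to the allylic methylene group, and C5-C6 joins the two terminal methylene carbons of the vinyl and allyl parts. For this pair the calculation finds that at the transition state S7-C4, which breaks, has gone through 58% of its change in bond order, the most among the bonds that form or break, and C5-C6, which forms, through 43%, the least.

In e, and once more in the order reactant end of the path, transition state, product end, the labelled atoms bear these IAO charges, at B3LYP-D3(BJ)/def2-SVP: C5 -0.25, -0.25, -0.25; C9 -0.14, -0.16, -0.10; S7 0.12, -0.01, 0.03; C4 -0.30, -0.25, -0.29; C2 -0.12, -0.12, -0.12; C6 -0.29, -0.24, -0.23.

S7 is the sulfur atom that bridges the allyl group and the carbon bearing the trifluoromethyl group in the reactant, and it is the thiocarbonyl sulfur of the product. In the computed charges, on the way to the transition state S7 has become more negative by 0.13 e: the largest such shift among the labelled atoms. By the transition state the larger part of the shift in charge on the labelled atoms has taken place. The Wiberg orders of an atom's own changing bonds, summed at the reactant end of the path, then at the transition state, then at the product end: S7 (S7-C4 and C9-S7): 1.97, 1.82, 1.90, with a value at the transition state that is neither its lowest nor its highest by as much as 0.10.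

For the passage through the six-membered ring of reacting atoms the computed result is a 29.1 kcal/mol barrier in electronic energy above the reactant at its lowest located minimum at ωB97M-V/def2-TZVP//B3LYP-D3(BJ)/def2-SVP in the gas phase.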